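`C[C:2](C)=[N+:6]=[N-:5].C/[CH:1]=[CH:4]/CO>>C[C:2]1(C)[N:6]=[N:5][C@@H:1](C)[C@@H:4]1CO`

`C[C:2](C)=[N+:6]=[N-:5].C/[CH:4]=[CH:1]/C>>C[C:2]1(C)[N:6]=[N:5][C@H:1](C)[C@H:4]1C`

Read from left to right, both reactions drawn here are of one class: each is a 1,3-dipolar cycloaddition of a diazo compound to an alkene.

The single change between the two structures stands on C4 of the alkene: the hydroxymethyl member carries a hydroxymethyl group there, and the methyl member carries a methyl group. Both members start from one diazo compound, in which C2 bears two methyl groups and is doubly bonded to the central nitrogen N6, and N6 is doubly bonded to the terminal nitrogen N5. The alkene of each member has a trans double bond between C1 and C4, and C1 bears a methyl group. The hydroxymethyl member's alkene is an allylic alcohol; the methyl member's is a butene. Two bonds form in each reaction: C2-C4 joins the diazo carbon to one alkene carbon, and N5-C1 joins the terminal nitrogen to the other. C2-N6 drops to a single bond, C4-C1 drops to a single bond, and no bond breaks. The varied group sits directly on C4, an atom that gains a bond. Each product is a five-membered ring of C2, N6, N5, C1 and C4, with a double bond between the two nitrogens, two methyl groups on C2, a methyl group on C1 and the varied group on C4.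

The zero of both barriers is the separated molecules; every barrier below is computed at B3LYP-D3(BJ)/def2-SVP in the gas phase; no structure is optimised anew for the other kind of energy: geometries and harmonic frequencies are those of B3LYP-D3(BJ)/def2-SVP; which barrier is the lower is said only for gaps over 1.0 kcal/mol; the free energies are for 298.15 K, each molecule taken as an ideal gas at 1 atm; the free energy, unlike the electronic energy, counts that two separate molecules give up free motion to reach one saddle point.

In electronic energy one finds a barrier of 10.5 kcal/mol for the hydroxymethyl member and of 12.2 kcal/mol for the methyl member: the two lie 1.7 kcal/mol apart, and the hydroxymethyl member has the lower barrier.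

The barriers in free energy are 24.9 kcal/mol for the hydroxymethyl member and 26.3 kcal/mol for the methyl member; the gap is 1.4 kcal/mol, and the lower barrier is the hydroxymethyl member's.

The change from electronic energy to free energy moves the hydroxymethyl member's barrier by +14.4 kcal/mol and the methyl member's by +14.1 kcal/mol; with its sign, as the methyl member's barrier less the hydroxymethyl member's, the gap reads +1.7 kcal/mol and then +1.4 kcal/mol: a move of 0.3 kcal/mol.

Among 122 counted pairs that 139 reactions of the class form, a gap moves by 0.5 kcal/mol in the median where a barrier moves by 13.7 kcal/mol (sizes alone), and by 1.0 kcal/mol or less in eight pairs of ten; where the gap is called in electronic energy, in 102 pairs, the order holds in free energy in 99, turns in none and is too close to call in 3; this pair is among those counted.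

Should a further pair of this class come up, the gap in free energy is usually found within 1.0 kcal/mol of the gap in electronic energy; the barriers themselves move at least twice as far: 13.7 kcal/mol in the median against 0.5 kcal/mol; the 1.0 kcal/mol comes from the spread of the gaps' moves and says nothing of the error of the harmonic treatment.

Here the gap moves by 0.3 kcal/mol, which is within the allowance of 1.0 kcal/mol; and the order stands: the lower barrier is the hydroxymethyl member's in electronic energy and in free energy.

How often such an estimate holds was counted on some computed cases of the class; for further cases it may hold less often.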